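`C[N:4]=[N+:5]=[N-:3].CC(=O)O[C:9]1=[CH:8]CCC1`

Two bonds have to be made, N4-C9 and N3-C8, and none has to be broken outright, in this reaction: `C[N:4]=[N+:5]=[N-:3].CC(=O)O[C:9]1=[CH:8]CCC1>>CC(=O)O[C@:9]12CCC[C@H:8]1[N:3]=[N:5][N:4]2C`. On the left stands methyl azide, `C[N:4]=[N+:5]=[N-:3]`, a chain of three nitrogens. N4 carries the methyl group, N5 in the middle carries the formal plus charge, and N3 at the open end carries the formal minus charge. Its partner is `CC(=O)O[C:9]1=[CH:8]CCC1`, a cyclopentene with an acetate group on one alkene carbon. That carbon is C9, which holds the acetate oxygen, and its neighbour C8 holds one hydrogen. The other three ring atoms are methylene groups, and no bond changes at them.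

Now follow the atoms across the arrow. The two end nitrogens of the azide each bond to one alkene carbon: N4 to C9, N3 to C8. So the nitrogen with the methyl group ends up on the carbon with the acetate, and the bare nitrogen ends up on the carbon with the hydrogen. C9 then has four neighbours: the acetate oxygen, N4, C8 and a ring methylene. C8 has N3, C9, a ring methylene and its hydrogen. C9-C8 drops to a single bond, and N4-N5 drops to a single bond. N5-N3 is drawn as a double bond on both sides of the arrow. The formal charges on N5 and N3 are gone from the drawing of the product, `CC(=O)O[C@:9]12CCC[C@H:8]1[N:3]=[N:5][N:4]2C`, a triazoline fused to the carbon ring at C9-C8. Both new bonds belong to the same step. At the saddle point the reacting atoms N4, N5, N3, C8 and C9 form a ring of five atoms. How high is that saddle point?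

No structure was relaxed in a solvent: each number there rests on single points at the gas-phase geometries and is set against the gas phase; energies are electronic, at B3LYP-D3(BJ)/def2-SVP, the barrier counted from the complex of the two partners; 0.5 kcal/mol or less counts as about the same. The calculation gives this cycloaddition a barrier of 18.2 kcal/mol in the gas phase. In acetonitrile the barrier moves up 0.1 (conductor-like model) and down 0.4 (SMD), in toluene up 0.1 and down 0.4, in kcal/mol: all four lie within 0.5 and count as about the same as in the gas phase. By charge is meant the IAO charge. The labelled atoms are, as drawn, the azide nitrogens N3, N4 and N5 and the alkene carbons C8 and C9; at them N4-C9 and N3-C8 form, N4-N5 drops to a single bond and C9-C8 drops to a single bond. The labelled atoms bear 0.24 e less charge, whatever its sign, at the transition state than at the reactant end of the path. In every 100 of the 7,221 steps computed alike whose labelled atoms bear over 0.10 e less charge, signs aside, at the transition state, acetonitrile in the conductor-like model lowers the barrier in 31, raises it in 32 and leaves it about the same in 37: this step belongs to the 37 with about the same barrier; in SMD acetonitrile leaves this step's barrier about the same.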